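As drawn, both reactions start from the same diene, `[CH2:9]=[CH:3][C:4](=[CH2:8])F`, with the fluorine on C4 and unsubstituted methylene ends at C8 and C9. The partner is an aromatic aldehyde: `N#Cc1cccc(C=O)c1` in the 3-cyanophenyl member and `O=Cc1ccccc1Cl` in the 2-chlorophenyl member. The two reactions are written `F[C:4]([CH:3]=[CH2:9])=[CH2:8].N#Cc1cccc([CH:5]=[O:1])c1>>N#Cc1cccc([C@H:5]2[CH2:9][CH:3]=[C:4](F)[CH2:8][O:1]2)c1` and `F[C:4]([CH:3]=[CH2:9])=[CH2:8].Clc1ccccc1[CH:5]=[O:1]>>F[C:4]1=[CH:3][CH2:9][C@H:5](c2ccccc2Cl)[O:1][CH2:8]1`. C9-C5 and C8-O1 form, and the product carries a ring of six atoms: O1, C5, C9, C3, C4 and C8. The group that varies stands on C5, an atom that gains a bond in this step. In the 2-chlorophenyl member, the chlorine stands on the ring carbon adjacent to the one bonded to C5. In the 3-cyanophenyl member, one ring carbon lies between the carbon bearing the cyano group and the one bonded to C5.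

From these structures one would expect the barrier to depend on how well the aldehyde accepts electron density. The forecaster expected the cyano group to make the carbonyl a stronger acceptor, and it reasoned that this group would add no burden near the forming bonds. The forecaster judged the chlorine a weaker activator, and it argued that a chlorine beside the carbonyl would encumber the transition state. The forecaster concluded that the 3-cyanophenyl member would have the lower barrier, and it guessed a definite gap between the two members.

What follows is electronic energy at ωB97M-V/def2-TZVP on geometries from B3LYP-D3(BJ)/def2-SVP in the gas phase, with each barrier counted from the separated molecules, wherever nothing else is named. On the direction of the effect: the blind forecast that the 3-cyanophenyl member would have the lower barrier does not hold: the barrier in electronic energy above the separated molecules at ωB97M-V/def2-TZVP//B3LYP-D3(BJ)/def2-SVP in the gas phase for the 3-cyanophenyl member, 28.0 kcal/mol, is higher than that for the 2-chlorophenyl member, 26.9 kcal/mol. The blind forecast of 2.0 kcal/mol for the gap by which the 3-cyanophenyl member would lie below the other, both barriers taken in electronic energy above the separated molecules at ωB97M-V/def2-TZVP//B3LYP-D3(BJ)/def2-SVP in the gas phase, came out 3.1 kcal/mol too large. In the calculation, the barrier in electronic energy above the separated molecules at ωB97M-V/def2-TZVP//B3LYP-D3(BJ)/def2-SVP in the gas phase of the 3-cyanophenyl member lies 1.1 kcal/mol above that of the 2-chlorophenyl member.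

The varied group stands on C5. The bond to ask about next is C9-C5, and then C8-O1 at the other side of the forming ring. The reacting atoms form a ring of six atoms with endo shape in the 3-cyanophenyl member and in the 2-chlorophenyl member. Charges are IAO charges and bond orders are Wiberg bond orders in the IAO basis, at B3LYP-D3(BJ)/def2-SVP. For these two bonds and the four atoms they join, the two members are about the same in the C9-C5 distance, the C8-O1 distance, the charge on C9, the charge on C8, the charge on C5 and the charge on O1, all at the transition state. Along the path, the transition state is central in both members. At the end of the step, the reaction energy in electronic energy between the separate, relaxed molecules of the two sides at ωB97M-V/def2-TZVP//B3LYP-D3(BJ)/def2-SVP in the gas phase for the 2-chlorophenyl member, -25.1 kcal/mol, is lower than that for the 3-cyanophenyl member, -24.0 kcal/mol. Last stands the pair of barriers from the method that supplied the geometries, where the barrier in electronic energy above the separated molecules at B3LYP-D3(BJ)/def2-SVP in the gas phase for the 3-cyanophenyl member, 22.5 kcal/mol, is higher than that for the 2-chlorophenyl member, 21.3 kcal/mol.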